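The structures come first: `C1CCC(/[CH:3]=[S+:7]/[O-:9])C1.FC(F)(F)[C:4]#[CH:2]>>FC(F)(F)[C:4]1=[CH:2][O:9][S:7][C@H:3]1C1CCCC1`. C3 carries a cyclopentyl ring and one hydrogen, and a double bond joins it to S7. S7 also carries O9, with a formal plus charge on S7 and a formal minus charge on O9. On the alkyne, C4 bears a trifluoromethyl group and C2 bears a hydrogen.

The step drawn here, read from left to right, is a 1,3-dipolar cycloaddition of a sulfine (a thiocarbonyl oxide) to an alkyne.

Which bonds must change? C3-C4 forms, O9-C2 forms, and C3-S7 drops to a single bond. The product is a five-membered ring of C3, C4, C2, O9 and S7, with a double bond between C4 and C2.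

How hard should this step be? The forecaster reasoned that the electron-poor alkyne would be a good partner, and that sulfines would be only moderately reactive. The cyclopentyl group was expected to cost little in the approach. The forecaster expected that the asynchronous geometry needed to bring O9 onto C2 would raise the cost somewhat.

How much should the step release? The forecaster reasoned that exchanging a triple bond and the carbon-sulfur pi interaction for two new single bonds and a ring double bond would run downhill. It reasoned that the weak sulfur-oxygen single bond left in the ring would temper that gain, and that the sulfine's lost charge separation would do the same.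

How high is the barrier, then? The level is ωB97M-V/def2-TZVP//B3LYP-D3(BJ)/def2-SVP in the gas phase and the energies are given in electronic energy, unless something else is named; a barrier is counted from the separated molecules. The calculation gives a 16.6 kcal/mol barrier in electronic energy above the separated molecules at ωB97M-V/def2-TZVP//B3LYP-D3(BJ)/def2-SVP in the gas phase. The blind forecast of 16.0 kcal/mol for the barrier in electronic energy above the separated molecules at ωB97M-V/def2-TZVP//B3LYP-D3(BJ)/def2-SVP in the gas phase came out 0.6 kcal/mol too low, which counts as a hit.

Where does the count begin? The two partners can also form a complex, and that starting point yields a 21.7 kcal/mol barrier in electronic energy above the complex of the two partners at ωB97M-V/def2-TZVP//B3LYP-D3(BJ)/def2-SVP in the gas phase. How far apart do the two counts lie on the level of the geometry? Counted from the complex of the two partners the barrier in electronic energy at B3LYP-D3(BJ)/def2-SVP in the gas phase is 8.8 kcal/mol higher than counted from the separated molecules. Keep basis-set superposition in mind: with a double-zeta basis, partners that sit close use each other's basis functions, so the complex and the saddle point both come out a few kcal/mol too low relative to the separated molecules.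

What does the method of the energy do? Here the structures stay fixed and only that method changes. With the saddle point and the minima on both sides kept as optimised at B3LYP-D3(BJ)/def2-SVP, the barrier in electronic energy above the separated molecules in the gas phase comes to 5.3 kcal/mol at B3LYP-D3(BJ)/def2-SVP, 15.1 kcal/mol at B3LYP-D3(BJ)/def2-TZVP, 14.2 kcal/mol at PBE0-D3(BJ)/def2-TZVP, 10.0 kcal/mol at ωB97X-D/def2-SVP and 16.6 kcal/mol at ωB97M-V/def2-TZVP. Each shift starts from the level of the geometry. Going from B3LYP-D3(BJ)/def2-SVP to B3LYP-D3(BJ)/def2-TZVP//B3LYP-D3(BJ)/def2-SVP, in electronic energy in the gas phase, raises the barrier, counted from the separated molecules, by 9.9 kcal/mol. Going from B3LYP-D3(BJ)/def2-SVP to PBE0-D3(BJ)/def2-TZVP//B3LYP-D3(BJ)/def2-SVP, in electronic energy in the gas phase, raises the barrier, counted from the separated molecules, by 8.9 kcal/mol. Going from B3LYP-D3(BJ)/def2-SVP to ωB97X-D/def2-SVP//B3LYP-D3(BJ)/def2-SVP, in electronic energy in the gas phase, raises the barrier, counted from the separated molecules, by 4.7 kcal/mol.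

Where does the step lead? The path has a reaction energy of -66.6 kcal/mol in electronic energy between the minima at the two ends of the path at B3LYP-D3(BJ)/def2-SVP in the gas phase. The same path shows a reaction energy of -56.2 kcal/mol in electronic energy between the minima at the two ends of the path at ωB97M-V/def2-TZVP//B3LYP-D3(BJ)/def2-SVP in the gas phase. The step has a reaction energy of -61.2 kcal/mol in electronic energy between the separate, relaxed molecules of the two sides at ωB97M-V/def2-TZVP//B3LYP-D3(BJ)/def2-SVP in the gas phase. The blind forecast of -35.0 kcal/mol for the reaction energy in electronic energy between the separate, relaxed molecules of the two sides at ωB97M-V/def2-TZVP//B3LYP-D3(BJ)/def2-SVP in the gas phase came out 26.2 kcal/mol too high.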